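`COC(=O)C[C:7]#[N+:9][S-:4].C/[CH:8]=[CH:2]/C=O`

I start with what is drawn. One partner is `COC(=O)C[C:7]#[N+:9][S-:4]` in both members. Its C7 is bonded to N9 and to a methylene carbon that carries the ester group. S4 sits at the other end, on N9. The other partner is an alkene with the double bond C2-C8. C8 carries a methyl group in both members. C2 carries the group that varies. In one member it is formyl, in `C/[CH:8]=[CH:2]/C=O`. In the other it is methoxy, in `C/[CH:8]=[CH:2]/OC`. Now the bonds. C7-C2 forms. S4-C8 forms. C2-C8 drops to a single bond. C7-N9 is drawn triple in the reactant and double in the product. The product is a ring of five atoms. So the changed group stands directly on C2, an atom that gains a bond. Nothing else differs.

What should that group do? The forecaster reasoned that S4 would be the nucleophilic end of the dipole and C7 the electrophilic end. The forecaster pictured the formyl alkene as conjugated, with C8 electrophilic and C2 comparatively electron-rich. The forecaster reasoned that this would give a matched pairing. It reasoned that a low-lying alkene orbital would also interact strongly with the high-lying dipole orbital. The forecaster expected the methoxy group to reverse that polarization. The same new bonds would then be a mismatched pairing with weaker overlap. The forecaster expected the formyl member to have the lower barrier, and it guessed a size for the gap.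

What follows is electronic energy at ωB97M-V/def2-TZVP on geometries from B3LYP-D3(BJ)/def2-SVP in the gas phase wherever nothing else is named, with each barrier counted from the separated molecules. The blind forecast that the formyl member would have the lower barrier holds: the barrier in electronic energy above the separated molecules at ωB97M-V/def2-TZVP//B3LYP-D3(BJ)/def2-SVP in the gas phase for the methoxy member, 11.1 kcal/mol, is higher than that for the formyl member, 3.2 kcal/mol. On the size of that difference, the blind forecast of 4.0 kcal/mol for the gap by which the formyl member would lie below the other, both barriers taken in electronic energy above the separated molecules at ωB97M-V/def2-TZVP//B3LYP-D3(BJ)/def2-SVP in the gas phase, came out 3.9 kcal/mol too small. With the methoxy group on C2, the calculation has it that the barrier in electronic energy above the separated molecules at ωB97M-V/def2-TZVP//B3LYP-D3(BJ)/def2-SVP in the gas phase of the methoxy member lies 7.9 kcal/mol above that of the formyl member.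

I turn to the transition states. By bond order is meant the Wiberg bond order in the IAO basis, by charge the IAO charge, at B3LYP-D3(BJ)/def2-SVP. In the calculation, the transition state is early in both members, and the two members are about the same in the mean share of their change in bond order that the two forming bonds have made and the synchronicity, all at the transition state.

Now C7-C2, the bond on the atom that carries the changed group. The charge on C2 at the transition state of the formyl member, -0.23 e, is more negative than that at the transition state of the methoxy member, 0.03 e. The other end of that bond is C7. The charge on C7 at the transition state of the methoxy member, 0.11 e, is more negative than that at the transition state of the formyl member, 0.15 e. Now S4-C8, the other new bond. The charge on C8 at the transition state of the methoxy member, -0.16 e, is more negative than that at the transition state of the formyl member, -0.09 e, and the charge on S4 at the transition state of the methoxy member, -0.03 e, is more negative than that at the transition state of the formyl member, 0.04 e.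

Then the end of the step. The calculation says that the reaction energy in electronic energy between the separate, relaxed molecules of the two sides at ωB97M-V/def2-TZVP//B3LYP-D3(BJ)/def2-SVP in the gas phase for the formyl member, -50.3 kcal/mol, is higher than that for the methoxy member, -51.4 kcal/mol. I also look at the level of the geometries, and there the computed result is that the barrier in electronic energy above the separated molecules at B3LYP-D3(BJ)/def2-SVP in the gas phase for the formyl member, -1.6 kcal/mol, is lower than that for the methoxy member, 5.3 kcal/mol.

Does the charge on C7 at the transition state go along with the barrier in this pair? In this pair the lower barrier in electronic energy above the separated molecules at ωB97M-V/def2-TZVP//B3LYP-D3(BJ)/def2-SVP in the gas phase goes with the more positive charge on C7 at the transition state.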